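Notes to self on this step, starting from the drawing. In `FC(F)(F)[C:7]([CH:4]=[C:10]=[O:5])=[O:1]` a trifluoromethyl group sits on C7, which also bears O1 and is joined to C4. C4 carries one hydrogen and is joined to C10, and C10 bears O5. In `C[C:3](C(F)(F)F)=[O:9]` C3 bears a methyl group, a trifluoromethyl group and O9. The step as drawn: `FC(F)(F)[C:7]([CH:4]=[C:10]=[O:5])=[O:1].C[C:3](C(F)(F)F)=[O:9]>>C[C@@:3]1(C(F)(F)F)[O:1][C:7](C(F)(F)F)=[CH:4][C:10](=[O:5])[O:9]1`. The step drawn here, read from left to right, is a [4+2] cycloaddition of an alpha-oxoketene with a carbonyl compound to a 1,3-dioxin-4-one. The product `C[C@:3]1(C(F)(F)F)[O:9][C:10](=[O:5])[CH:4]=[C:7](C(F)(F)F)[O:1]1` holds a six-membered ring. Two bonds form, O1-C3 and C10-O9. C7-C4 rises to a double bond, and O1-C7, C4-C10 and C3-O9 each drop to a single bond.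

The forecaster reasoned that C10 would be strongly electrophilic and that the lone pair of O9 would be the best nucleophile available. It reasoned that the acyl group on C4 would make C10 more electrophilic still. It expected O9 to lean in on C10 to begin with, and it expected O1 to capture C3 only afterwards. So C10-O9 should change before O1-C3, and the path should run in two stages around a single transition state. It reasoned that C10-O9 would be advanced at the transition state while O1-C3 would still be long, so the transition state should be central. The forecaster thought the ketene would be very reactive, but it reasoned that C3 would have to bear positive charge next to a trifluoromethyl group, and that this would raise the cost. The forecaster guessed a figure for the barrier on these two counts.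

Now the path, from the reactant end. Unless something else is named, an energy here is an electronic energy at B3LYP-D3(BJ)/def2-SVP in the gas phase, and a barrier is counted from the complex of the two partners. By bond order is meant the Wiberg bond order in the IAO basis, by charge the IAO charge. Watch O1-C3 and C10-O9: at 1% of the stretch of the path in which the bonds change the electronic energy at B3LYP-D3(BJ)/def2-SVP in the gas phase is 2.5 kcal/mol above the complex of the two partners, with O1-C3 at 2.37 Å (bond order 0.06), C10-O9 at 2.44 Å (0.06).

Where does the transition state lie? The transition state lies at 47% of the stretch of the path in which the bonds change. The blind forecast that the transition state would be central does not hold: the two forming bonds have made 26% of their change in bond order at the transition state, on average: by that measure (under 40% early, over 60% late) it is early; where it lies on the way, in per cent of the stretch, is another measure.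

Do C10-O9 and O1-C3 change together or one after the other? C10-O9 reaches half of its change at 65% of the stretch of the path in which the bonds change, and O1-C3 reaches half of its change at 67% of that stretch. At the saddle point itself, C10-O9 and O1-C3 are about equally far along at the transition state. On the sequence of the two bonds, the blind forecast that C10-O9 would change before O1-C3 along the path stays open: the calculation does not settle it. The forecast that the path would run in two stages does not hold: the path runs in one stage.

How high is the climb? The calculation finds a barrier in electronic energy above the complex of the two partners at ωB97M-V/def2-TZVP//B3LYP-D3(BJ)/def2-SVP in the gas phase that comes to 9.3 kcal/mol. The path itself carries a barrier in electronic energy above the complex of the two partners at B3LYP-D3(BJ)/def2-SVP in the gas phase that comes to 5.4 kcal/mol. The blind forecast of 14.0 kcal/mol for the barrier in electronic energy above the complex of the two partners at B3LYP-D3(BJ)/def2-SVP in the gas phase lies 8.6 kcal/mol over the calculated value.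

Then look again at O1-C3 and C10-O9: at 98% of the stretch of the path in which the bonds change the electronic energy at B3LYP-D3(BJ)/def2-SVP in the gas phase is 15.4 kcal/mol below the complex of the two partners, with O1-C3 at 1.49 Å (bond order 0.85), C10-O9 at 1.43 Å (0.91). The point at 98% of that stretch is not the path's end: its energy stands 5.6 kcal/mol above the minimum at the product end of the path. The whole step comes with a -21.0 kcal/mol reaction energy in electronic energy between the minima at the two ends of the path at B3LYP-D3(BJ)/def2-SVP in the gas phase.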